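`C[C:4]1(C)[C:7](=O)[O:2][C@@H:8]1c1ccoc1>>C[C:4](C)=[CH:8]c1ccoc1.O=[C:7]=[O:2]`

`C[C:4]1(C)[C:7](=O)[O:2][C@@H:8]1C1OCCO1>>C[C:4](C)=[CH:8]C1OCCO1.O=[C:7]=[O:2]`

Read from left to right, both reactions drawn here are of one class: each is a loss of carbon dioxide from a beta-lactone ([2+2] cycloreversion to an alkene).

The single change between the two structures is the group on C8. The 3-furyl member carries a furan ring there, joined through a ring carbon that is not next to the ring oxygen. The 1,3-dioxolan-2-yl member carries a saturated five-membered ring with two oxygens, joined through the carbon that stands between those oxygens. The rest of the drawing is common to both. Each reactant contains a four-membered ring made of C4, C7, O2 and C8. C7 is the carbonyl carbon, O2 is the ring oxygen, C4 bears two methyl groups, and C8 bears one hydrogen beside the varied group. In both reactions the ring bonds C4-C7 and C8-O2 break. The two remaining ring bonds stay in place: C4-C8 rises to a double bond, and O2-C7 rises to a double bond. The varied group sits directly on a reacting atom, C8, which loses its bond to O2. One product is carbon dioxide, built from C7, O2 and the carbonyl oxygen. The other is an alkene with two methyl groups on C4, and with the hydrogen and the varied group on C8.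

At 1.0 kcal/mol or less a gap counts as too close to call; for either member a barrier is the height above the reactant at its lowest located minimum; the geometries come from B3LYP-D3(BJ)/def2-SVP for both kinds of energy, the harmonic frequencies from the same level; every barrier below is computed at B3LYP-D3(BJ)/def2-SVP in the gas phase; the free energies are for 298.15 K, each molecule taken as an ideal gas at 1 atm.

For the 3-furyl member the barrier in electronic energy is 32.6 kcal/mol, for the 1,3-dioxolan-2-yl member it is 38.9 kcal/mol; the gap is 6.3 kcal/mol, and the lower barrier is the 3-furyl member's.

In free energy the barrier is 30.3 kcal/mol for the 3-furyl member and 36.0 kcal/mol for the 1,3-dioxolan-2-yl member; the gap is 5.7 kcal/mol, and the lower barrier is the 3-furyl member's.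

With the change of the kind of energy the 3-furyl member's barrier moves by -2.3 kcal/mol and the 1,3-dioxolan-2-yl member's by -2.9 kcal/mol; the gap, the 1,3-dioxolan-2-yl member's barrier less the 3-furyl member's, goes from +6.3 kcal/mol to +5.7 kcal/mol: a move of 0.6 kcal/mol.

Across 196 counted pairs of 106 reactions in this class, a single barrier moves by a median of 3.1 kcal/mol, the gap of a pair by a median of 0.3 kcal/mol, signs left aside; eight of ten gaps stay within 0.7 kcal/mol; 151 of the pairs have a gap that is called in electronic energy: in free energy the order is kept in 142 of these, turned round in none and too close to call in 9; the count takes in this pair too.

Should a further pair of this class come up, the estimate of the gap in free energy is the gap in electronic energy, to within 0.7 kcal/mol in eight cases of ten; the barriers themselves move at least twice as far: 3.1 kcal/mol in the median against 0.3 kcal/mol; how true the harmonic treatment is lies outside these numbers.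

Here the gap moves by 0.6 kcal/mol, which is within the allowance of 0.7 kcal/mol; the order of the two holds, with the 3-furyl member the lower in electronic energy as in free energy.

How often such an estimate holds was counted on some computed cases of the class; for further cases it may hold less often.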